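As drawn, the two reactions share one step. In `Nc1c[cH:3][nH:6][cH:2]1>>NC1=[C-:2][NH2+:6][CH:3]=C1` the hydrogen H2 leaves the ring carbon C2 and moves to the neighbouring ring nitrogen N6: C2-H2 breaks and N6-H2 forms, and the three atoms make up a three-membered ring at the transition state. The product `NC1=[C-:2][NH2+:6][CH:3]=C1` is drawn with a negative formal charge on C2 and a positive one on N6. An amino group sits on the ring carbon next to C2 in both members. The one change lies at C3, the other ring carbon bonded to N6, which carries hydrogen in `Nc1c[cH:3][nH:6][cH:2]1` and a methyl group in `C[c:3]1cc(N)[cH:2][nH:6]1`. C3 is next to a reacting atom and exchanges no bond to H2 itself.

The forecaster reasoned that a methyl group on C3 should steady the positive charge growing on N6 only slightly. It reasoned that the negative charge growing on C2 would scarcely be reached by the group. The forecaster concluded that the methyl group would not get in the way of the migrating hydrogen. The two barriers were therefore expected to come out about alike.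

For the energies, the level is ωB97M-V/def2-TZVP//B3LYP-D3(BJ)/def2-SVP in the gas phase and the energies are given in electronic energy, unless something else is named; a barrier is counted from the minimum at the reactant end of the path. On the effect of the methyl group, the calculation finds that the barrier in electronic energy above the minimum at the reactant end of the path at ωB97M-V/def2-TZVP//B3LYP-D3(BJ)/def2-SVP in the gas phase of the methyl member and that of the hydrogen member lie 0.2 kcal/mol apart, which counts as about the same. The blind forecast that the two barriers would come out about the same holds: the barrier in electronic energy above the minimum at the reactant end of the path at ωB97M-V/def2-TZVP//B3LYP-D3(BJ)/def2-SVP in the gas phase for the hydrogen member, 85.1 kcal/mol, and that for the methyl member, 84.9 kcal/mol, are about the same.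

The transition states come next, and the bond orders are of Wiberg's kind, in the IAO basis and the charges are IAO charges, at B3LYP-D3(BJ)/def2-SVP. The calculation finds that C2-H2 and N6-H2 are about equally far along at the transition state of the hydrogen member, and that C2-H2 and N6-H2 are about equally far along at the transition state of the methyl member. Set side by side, the two members are about the same in the share of its change in bond order that N6-H2 has made, the share of its change in bond order that C2-H2 has made, the charge on H2, the charge on C2 and the charge on N6, all at the transition state. As to the place on the path, the transition state is late in both members. For the end of the step, the calculation finds that the reaction energy in electronic energy between the minima at the two ends of the path at ωB97M-V/def2-TZVP//B3LYP-D3(BJ)/def2-SVP in the gas phase for the hydrogen member, 73.3 kcal/mol, and that for the methyl member, 73.1 kcal/mol, are about the same. With the geometry's own method the calculation gives an 88.6 kcal/mol barrier in electronic energy above the minimum at the reactant end of the path at B3LYP-D3(BJ)/def2-SVP in the gas phase for the hydrogen member. Its counterpart is an 88.3 kcal/mol barrier in electronic energy above the minimum at the reactant end of the path at B3LYP-D3(BJ)/def2-SVP in the gas phase for the methyl member.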